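Question: follow the cycloaddition `[CH:5]#[N+:4][NH-:1].COB(OC)[CH:3]=[CH2:8]>>COB(OC)[C@@H:3]1[NH:1][N:4]=[CH:5][CH2:8]1` along its computed path and say where the transition state lies and how high it is.

Two bonds have to be made: C5-C8 forms, and N1-C3 forms. No bond is broken outright. The first reactant, `[CH:5]#[N+:4][NH-:1]`, is a chain of three heavy atoms: C5 carries one hydrogen and is drawn with a triple bond to N4, N4 bears the formal positive charge, and N1, with its one hydrogen, bears the formal negative charge. The second reactant, `COB(OC)[CH:3]=[CH2:8]`, is an alkene. Its carbon C3 carries the boron atom with the two methoxy groups, and C8 is the methylene end. In the product, `COB(OC)[C@@H:3]1[NH:1][N:4]=[CH:5][CH2:8]1`, C5-N4 drops to a double bond and C8-C3 drops to a single bond. The boron group stays on C3, which is now joined to N1, and C8 is now joined to C5. The product thus contains a ring of five atoms: C3, N1, N4, C5 and C8. At the saddle point the reacting atoms likewise form a ring of five atoms.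

Four things are open. Does the path have one stage or several? Where on it does the transition state lie? How high is the barrier? And where does each of the two new bonds reach the midpoint of its change?

Two conventions are needed for what comes next. For the energies, barriers are counted from the complex of the two partners; unless something else is named they are given in electronic energy, in the gas phase, at B3LYP-D3(BJ)/def2-SVP. For the bonds, the bond orders are of Wiberg's kind, in the IAO basis.

On the number of stages, the path has a single stage. That leaves one climb to follow, from the reactant end onward, and the thing to look at on it is the pair of gaps between the ends of the two molecules. In the calculation, at 25% of the stretch of the path in which the bonds change the electronic energy at B3LYP-D3(BJ)/def2-SVP in the gas phase is 6.9 kcal/mol above the complex of the two partners, with C5-C8 at 2.38 Å (bond order 0.21), N1-C3 at 2.55 Å (0.14).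

The next thing to look for is the top of the climb. On this path the transition state comes at 30% of the stretch of the path in which the bonds change, and judged by how far the bond changes have come, the transition state is early. The climb itself comes out as a barrier in electronic energy above the complex of the two partners at B3LYP-D3(BJ)/def2-SVP in the gas phase that comes to 7.2 kcal/mol. A single-point energy on the same geometries yields a barrier in electronic energy above the complex of the two partners at ωB97M-V/def2-TZVP//B3LYP-D3(BJ)/def2-SVP in the gas phase that comes to 8.3 kcal/mol.

Beyond the top, each new bond has its own midpoint. For the carbon-carbon bond, C5-C8 reaches half of its change at 45% of the stretch of the path in which the bonds change. For the nitrogen-carbon bond, N1-C3 reaches half of its change at 58% of that stretch.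

What remains is the product end, where the ring is to be inspected once more through the same two distances and the energy: at 97% of the stretch of the path in which the bonds change the electronic energy at B3LYP-D3(BJ)/def2-SVP in the gas phase is 42.8 kcal/mol below the complex of the two partners, with C5-C8 at 1.53 Å (bond order 0.99), N1-C3 at 1.69 Å (0.85).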